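Start with what sits at the reacting atoms. In the terminal alkyne `[CH:1]#[C:7]c1ccc(Cl)cc1`, C1 carries one hydrogen beside its triple bond to C7, and C7 carries a phenyl ring with a chlorine para to the alkyne, so the two alkyne ends are unlike as drawn. The partner `[BH:2]1OCCO1` is a five-membered ring of boron, two oxygens and two methylene carbons; its boron, B2, carries both ring oxygens and one hydrogen, H2. With labels, the step reads `Clc1ccc([C:7]#[CH:1])cc1.C1CO[BH:2]O1>>Clc1ccc(/[CH:7]=[CH:1]/[B:2]2OCCO2)cc1`. As drawn, from left to right, this step is a hydroboration of an alkyne by a free monomeric borane, boron and hydrogen adding to one side over four centres. Two bonds form and one breaks. B2-H2 breaks, its hydrogen ends up on C7 in the new bond C7-H2, and boron is joined to C1 in the new bond C1-B2. The product `Clc1ccc(/[CH:7]=[CH:1]/[B:2]2OCCO2)cc1` has a double bond C1-C7 where the alkyne had a triple one; C1 now bears boron and its own hydrogen, C7 bears the former H2 and the chlorophenyl ring, and that ring and boron stand trans across the double bond as drawn. The two barriers are taken from the separated molecules; one level serves throughout, B3LYP-D3(BJ)/def2-SVP, for geometries and harmonic frequencies too; free energies are for ideal gases at 1 atm each, 298.15 K; in this class two molecules meet at the saddle point. To reach a free energy of activation the electronic barrier is corrected for zero-point energy, for thermal enthalpy and, through minus the temperature times its change, for entropy. On this step a correction of +11.3 kcal/mol links the electronic barrier, 32.9 kcal/mol, to the barrier in free energy, 44.2 kcal/mol. +11.9 kcal/mol is the entropy term by itself: where two molecules moved and turned freely, one unit does so at the saddle point, and the rest has become vibration. Among 126 steps of this class the correction runs from +11.2 kcal/mol to +14.2 kcal/mol in four cases of five, with +12.8 kcal/mol as its median; the step told here lies inside that range. Adding 12.8 kcal/mol to the electronic barrier of each of these steps gave the one in free energy to within 1.6 kcal/mol in at least four cases in five: the margin to keep. Here: 32.9 kcal/mol plus 12.8 kcal/mol makes 45.7 kcal/mol, against 44.2 kcal/mol computed: 1.5 kcal/mol apart, inside the margin.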